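`CC(C)[C:8]1=[CH:6][CH2:9][C:7](=O)[O:4][C@H:2]1C`

I start with the groups. An isopropyl group sits on C8. A methyl group sits on C2. C7 carries the carbonyl oxygen and is bonded to the ring oxygen O4. C9 is a methylene between C7 and C6. A double bond joins C8 and C6. The ring has six atoms.

I write the step down: `CC(C)[C:8]1=[CH:6][CH2:9][C:7](=O)[O:4][C@H:2]1C>>CC(C)/[C:8]([CH:6]=[CH2:9])=[CH:2]\C.O=[C:7]=[O:4]`.

As drawn, from left to right, this step is a retro-hetero-Diels-Alder loss of carbon dioxide from a 3,6-dihydro-2-pyranone to a diene.

Now I go through the bonds. C9-C7 breaks. C2-O4 breaks. C9-C6 rises to a double bond. C8-C2 rises to a double bond. O4-C7 rises to a double bond. C6-C8 drops to a single bond. What leaves is carbon dioxide, made of C7 and its two oxygens.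

What would one expect from this? The forecaster reasoned that two sigma bonds would break with only partial compensation in the transition state. It reasoned that the cost would resemble that of other extrusions of a small, stable molecule. The forecaster argued that two sigma bonds would be traded for two pi bonds. It expected one of these to be the strong second pi bond of carbon dioxide. It expected conjugation in the diene to add to that. The forecaster concluded that the step should be downhill in electronic energy.

Now I need numbers. Unless something else is named, an energy here is an electronic energy at ωB97M-V/def2-TZVP on geometries from B3LYP-D3(BJ)/def2-SVP in the gas phase, and a barrier is counted from the reactant at its lowest located minimum.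

I take the saddle point next, and the calculation gives a barrier of 43.0 kcal/mol in electronic energy above the reactant at its lowest located minimum at ωB97M-V/def2-TZVP//B3LYP-D3(BJ)/def2-SVP in the gas phase.

On the height of that saddle point, the blind forecast of 40.0 kcal/mol for the barrier in electronic energy above the reactant at its lowest located minimum at ωB97M-V/def2-TZVP//B3LYP-D3(BJ)/def2-SVP in the gas phase lies 3.0 kcal/mol under the calculated value.

Next I keep the geometries and change the method. On the geometries optimised at B3LYP-D3(BJ)/def2-SVP, the saddle point's and those of the minima on both sides, the barrier in electronic energy above the reactant at its lowest located minimum in the gas phase comes to 36.9 kcal/mol at B3LYP-D3(BJ)/def2-SVP, 37.1 kcal/mol at B3LYP/6-31G(d), 43.2 kcal/mol at M06-2X/6-311+G(d,p), 41.9 kcal/mol at PBE0-D3(BJ)/def2-SVP and 43.0 kcal/mol at ωB97M-V/def2-TZVP.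

I compare each one with the geometry's own level. Going from B3LYP-D3(BJ)/def2-SVP to B3LYP/6-31G(d)//B3LYP-D3(BJ)/def2-SVP, in electronic energy in the gas phase, moves the barrier, counted from the reactant at its lowest located minimum, by 0.2 kcal/mol, which counts as about the same. Next, going from B3LYP-D3(BJ)/def2-SVP to PBE0-D3(BJ)/def2-SVP//B3LYP-D3(BJ)/def2-SVP, in electronic energy in the gas phase, raises the barrier, counted from the reactant at its lowest located minimum, by 5.0 kcal/mol. Then, going from B3LYP-D3(BJ)/def2-SVP to M06-2X/6-311+G(d,p)//B3LYP-D3(BJ)/def2-SVP, in electronic energy in the gas phase, raises the barrier, counted from the reactant at its lowest located minimum, by 6.3 kcal/mol.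

Where does the step lead? The path ends with a 2.6 kcal/mol reaction energy in electronic energy between the minima at the two ends of the path at B3LYP-D3(BJ)/def2-SVP in the gas phase.

The same ends show a 4.1 kcal/mol reaction energy in electronic energy between the minima at the two ends of the path at ωB97M-V/def2-TZVP//B3LYP-D3(BJ)/def2-SVP in the gas phase.

The separate molecules show an 8.1 kcal/mol reaction energy in electronic energy between the separate, relaxed molecules of the two sides at ωB97M-V/def2-TZVP//B3LYP-D3(BJ)/def2-SVP in the gas phase.

The blind forecast of -6.0 kcal/mol for the reaction energy in electronic energy between the separate, relaxed molecules of the two sides at ωB97M-V/def2-TZVP//B3LYP-D3(BJ)/def2-SVP in the gas phase lies 14.1 kcal/mol under the calculated value.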